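How do the bonds change in `COC[NH2+:8][BH3-:3].C/[N:5]=[CH:4]/CCC#N>>COC[NH:8][BH2:3].C[NH:5][CH2:4]CCC#N`, and how high is the barrier of this step?

Two bonds form, H8-N5 and H3-C4, and two break, H8-N8 and B3-H3. The step drawn here, read from left to right, is a transfer of two hydrogens from an amine borane to an imine. Take the amine borane `[BH3-:3][NH2+:8]COC` to start with. N8 carries a methoxymethyl group, B3 and two hydrogens, H8 among them, and it has a formal plus charge. B3 carries three hydrogens, H3 among them, and a formal minus charge. Now look at the imine `C/[N:5]=[CH:4]/CCC#N`. Its double bond joins C4 and N5. N5 bears a methyl group, and C4 bears one hydrogen and a chain of two methylene groups that ends in the cyano group. C4-N5 drops to a single bond in the amine `C[NH:5][CH2:4]CCC#N`, where N5 now bears the former H8 and C4 bears the former H3 beside its other hydrogen. In `[BH2:3][NH:8]COC`, N8 bears one hydrogen and B3 bears two, and both atoms are drawn neutral.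

On geometries from B3LYP-D3(BJ)/def2-SVP throughout: electronic energies in the gas phase, with barriers from the separated molecules. This step's barrier reads 11.2 kcal/mol at M06-2X/def2-TZVP and 12.9 kcal/mol at ωB97M-V/def2-TZVP, a move by +1.7 kcal/mol. Computed alike, 122 steps of its class show a median move of +1.6 kcal/mol; the middle eight tenths reach from +0.9 kcal/mol to +2.1 kcal/mol: this step lies inside that span. For a next step of this class computed alike, add the class's median to its barrier at M06-2X/def2-TZVP and allow 0.7 kcal/mol either way for the barrier at ωB97M-V/def2-TZVP: eight of ten or more of the counted steps lay inside. Left as they are, this step's two barriers are 1.7 kcal/mol apart; after the median is added the sum, 12.8 kcal/mol, stands 0.1 kcal/mol away, within the allowance. The 122 steps counted include this step.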